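The two reactants are `CC1CO1` and `C=[N+]=[C-]C`, and the product is the six-membered ring `CC1=NCC(C)OC1`. With labels on the reacting atoms the step reads `C[CH:7]1O[CH2:9]1.C[C-:5]=[N+:6]=[CH2:8]>>C[C:5]1=[N:6][CH2:8][CH:7](C)O[CH2:9]1`. In the three-membered ring, C7 bears a methyl group and one hydrogen, C9 is a methylene carbon, and both are bonded to the ring oxygen. In the other reactant a chain of three atoms runs from C5 over N6 to C8. C5 bears a methyl group and the formal negative charge, N6 the formal positive charge, and C8 is a terminal methylene carbon. Between reactants and product, C9-C5 forms, C7-C8 forms and C7-C9 breaks. The oxygen stays bonded to both of its carbons, so in the product it bridges C7 and C9 within the new ring. The reacting atoms C5, N6, C8, C7 and C9 make up a ring of five at the transition state.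

What would one expect from the structures alone? A forecaster who saw no number reasoned that the two ends of the three-atom chain are electronically unlike and that the two ring carbons are unlike as well. It reasoned that C5 would be the more nucleophilic end because it carries the methyl group and the formal negative charge. To the forecaster the natural partner of C5 was C9, the unsubstituted ring carbon. The methyl group on C7 was thought to stabilise positive character there, so that C7 would wait for a weaker bond to C8. The forecaster therefore expected C9-C5 to be further along than C7-C8 at the transition state, with a close contact for the former and a distant one for the latter.

At the saddle point the calculation gives 2.21 Å for C9-C5 and 2.35 Å for C7-C8 and 1.81 Å for C7-C9 at the transition state. For the contact at the methylene carbon of the small ring, the forecast of 2.10 Å for C9-C5 came out 0.11 Å too short, which counts as a hit. For the contact at the methyl-bearing carbon, the forecast of 2.60 Å for C7-C8 came out 0.25 Å too long.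

Distances alone do not say how far a bond has changed, and a second measure is needed: charges are IAO charges and bond orders are Wiberg bond orders in the IAO basis, at B3LYP-D3(BJ)/def2-SVP on the data set's geometries. On that measure, C9-C5 stands at 36% of its change in bond order at the transition state, and C7-C8 stands at 34% of its change in bond order. On which of the two new bonds is further along: the blind forecast that C9-C5 would be further along than C7-C8 at the transition state does not hold: C9-C5 and C7-C8 are about equally far along at the transition state. For the ring bond, C7-C9 stands at 40% of its change in bond order at the transition state. The calculation also gives a synchronicity of 0.95 at the transition state. As to where the saddle point lies between the two sides, the saddle point is early.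

How high is the barrier? The forecaster reasoned that breaking a carbon-carbon bond of the small ring would be costly even with two new bonds partly compensating. It also expected the three-atom partner to give up stabilisation on bending. A word on conventions comes ahead of the energies: what follows is electronic energy at B3LYP-D3/TZVP in the gas phase wherever nothing else is named, with each barrier counted from the separate reactants, each as the data set optimised it on its own. The energies are the RGD1 data set's own, at B3LYP-D3/TZVP; the set assigned the saddle point to this reaction with a trained classifier and reports no path followed from it at a DFT level; bond orders and charges are ours, at B3LYP-D3(BJ)/def2-SVP on the data set's geometries. The calculation gives a barrier of 49.3 kcal/mol in electronic energy at B3LYP-D3/TZVP in the gas phase (above the separate reactants, each as the data set optimised it on its own). Against this figure, the blind forecast of 33.0 kcal/mol for the barrier in electronic energy at B3LYP-D3/TZVP in the gas phase (above the separate reactants, each as the data set optimised it on its own) came out 16.3 kcal/mol too low. The comparison of the two sides comes out as a reaction energy of -72.0 kcal/mol in electronic energy at B3LYP-D3/TZVP in the gas phase (between the molecules of the two sides, each as the data set optimised it on its own). For the way back the calculation gives a reverse barrier of 121.3 kcal/mol in electronic energy at B3LYP-D3/TZVP in the gas phase (above the product as the data set optimised it on its own).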